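I take the forecaster's first look at the structures: `C/[N:4]=[CH:8]/[CH:7]=[C:9](/c1cccc(C#N)c1)[O:5][C:3](C)=O>>C[N:4](/[CH:8]=[CH:7]\[C:9](c1cccc(C#N)c1)=[O:5])[C:3](C)=O`. The step drawn here, read from left to right, is a 1,5-shift of an acyl group from oxygen to nitrogen. The forecaster pictured a cycle running through N4, C8, C7, C9, O5 and C3.

I read the drawing for myself next. On the left, C3 is the carbonyl carbon of an acetyl group bonded to O5. O5 sits on C9, and C9 bears the cyanophenyl ring. C9 is double bonded to C7. C7 is joined to C8, and C8 is double bonded to N4, which carries a methyl group. On the right, C3 is bonded to N4, and O5 is a ketone oxygen on C9. N4-C3 forms. O5-C3 breaks. Along the chain, C8-C7 rises to a double bond, and so does C9-O5. N4-C8 drops to a single bond, and so does C7-C9. I commit to that reading.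

The drawing holds no height and no length. For those I go back to the forecaster. The forecaster reasoned that N4 would be a reasonable nucleophile. It reasoned that O5 would be an acceptable leaving group. The forecaster assumed that C3 would have to become tetrahedral-like on the way across. It expected the closing of the cycle to cost some energy. The forecaster judged the barrier from these points. The forecaster reasoned that the two partial bonds to C3 would be of like nature. It expected both to be long at the transition state, with N4-C3 the longer of the two. The forecaster concluded that the transition state would sit near the middle of the path.

Now I want the height of the climb. Barriers are counted from the minimum at the reactant end of the path; unless something else is named they are given in free energy (low modes after Grimme, 1 atm), in the gas phase, at ωB97M-V/def2-TZVP//B3LYP-D3(BJ)/def2-SVP. With the saddle point and the minima on both sides kept as optimised at B3LYP-D3(BJ)/def2-SVP, the barrier in free energy (low modes after Grimme, 1 atm) above the minimum at the reactant end of the path in the gas phase comes to 8.3 kcal/mol at B3LYP-D3(BJ)/def2-SVP, 9.1 kcal/mol at B3LYP-D3(BJ)/6-31G(d), 10.8 kcal/mol at M06-2X/6-31G(d), 9.2 kcal/mol at ωB97X-D/6-311+G(d,p) and 10.2 kcal/mol at ωB97M-V/def2-TZVP. The blind forecast of 23.0 kcal/mol for the barrier in free energy (low modes after Grimme, 1 atm) above the minimum at the reactant end of the path at ωB97M-V/def2-TZVP//B3LYP-D3(BJ)/def2-SVP in the gas phase was 12.8 kcal/mol too high. The step closes with a reaction energy of -5.7 kcal/mol in free energy (low modes after Grimme, 1 atm) between the minima at the two ends of the path at ωB97M-V/def2-TZVP//B3LYP-D3(BJ)/def2-SVP in the gas phase.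

Next I go to the geometry, one bond at a time. The amide linkage carries N4-C3 at 1.41 Å at the product end of the path. The saddle point has N4-C3 at 1.86 Å at the transition state. The forecast of 1.98 Å for N4-C3 was 0.12 Å too long, which counts as a hit. Now the bond that breaks. The ester linkage carries O5-C3 at 1.39 Å at the reactant end of the path. At the saddle point the calculation has O5-C3 at 1.55 Å at the transition state. The forecast of 1.88 Å for O5-C3 was 0.33 Å too long.

Lengths done, I turn to the electrons. Charges are IAO charges and bond orders are Wiberg bond orders in the IAO basis, at B3LYP-D3(BJ)/def2-SVP. On the nitrogen I set N4 with a charge of -0.27 e at the reactant end of the path beside N4 with a charge of -0.18 e at the transition state. On the oxygen I set O5 with a charge of -0.33 e at the reactant end of the path beside O5 with a charge of -0.37 e at the transition state.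

How far has each bond come at the saddle point? Along the chain the optimised structure carries a C8-C7 bond order of 1.23 and an N4-C8 bond order of 1.65. It also carries a C9-O5 bond order of 1.21 and a C7-C9 bond order of 1.50. At C3 I find an N4-C3 bond order of 0.45 and an O5-C3 bond order of 0.68. N4-C3 has covered 40% of the way to its product bond order. O5-C3 has covered 30% of the way to its product bond order. The two forming and breaking bonds have made 35% of their change in bond order on average. The blind forecast that the transition state would be central does not hold: the saddle point is early.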